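Look with me at the groups on the reacting atoms, in the reaction as drawn: `COC/[CH:8]=[N+:4]1/CCC(=O)[N-:5]1.N#CC[N:1]=[CH2:7]>>COC[C@H:8]1[N:4]2CCC(=O)[N:5]2[CH2:7][N:1]1CC#N`. The step drawn here, read from left to right, is a 1,3-dipolar cycloaddition of an azomethine imine to an imine. To fix the names, partner A is `COC/[CH:8]=[N+:4]1/CCC(=O)[N-:5]1`, which bears N4, N5 and C8, and partner B is `[CH2:7]=[N:1]CC#N`, which bears N1 and C7. Partner A holds a five-membered ring. In that ring N4 bears the formal positive charge and N5 the formal negative charge, and N5 is bonded to the carbonyl carbon. Outside the ring, N4 is double-bonded to C8, which carries a methoxymethyl group and one hydrogen. In partner B, N1 carries the cyanomethyl group and is double-bonded to C7, a methylene end.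

What must change? C8-N1 forms and N5-C7 forms, linking the two ends of partner A to the two atoms of partner B. C8-N4 drops to a single bond, and so does N1-C7. You now have questions to carry forward. How long are the new bonds at the transition state? How far has each come, and where does that place the transition state between reactant and product? How high is the barrier, and where does the step end?

Take the geometry. The optimised structure is endo, with lengths of 2.02 Å for C8-N1 and 2.00 Å for N5-C7 at the transition state. Compare C8-N1 measuring 1.47 Å at the product end of the path and N5-C7 measuring 1.44 Å.

To judge progress you need a measure of bonding: bond orders are Wiberg bond orders in the IAO basis and charges are IAO charges, at B3LYP-D3(BJ)/def2-SVP. At the saddle point you find a C8-N1 bond order of 0.42 at the transition state and an N5-C7 bond order of 0.46. And the two bonds drawn double in the partners? There you find a C8-N4 bond order of 1.36 and an N1-C7 bond order of 1.44. In the calculation, C8-N1 has made 42% of its change in bond order, and N5-C7 has made 46% of its change in bond order. Which of the two new bonds has come further? N5-C7 and C8-N1 are about equally far along at the transition state. And the place on the path? This is a central transition state, and the path has a single stage.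

Now for the energies: the level is ωB97M-V/def2-TZVP//B3LYP-D3(BJ)/def2-SVP in the gas phase, the energies are given in electronic energy and a barrier is counted from the complex of the two partners, unless something else is named. How high is the climb? The calculation gives a barrier that comes to 16.2 kcal/mol in electronic energy above the complex of the two partners at ωB97M-V/def2-TZVP//B3LYP-D3(BJ)/def2-SVP in the gas phase. What does it cost to bend each partner into shape? Here the electronic distortion energy of partner B at B3LYP-D3(BJ)/def2-SVP in the gas phase, 10.4 kcal/mol, is smaller than that of partner A, 17.7 kcal/mol. The transition state also holds an electronic interaction energy of -25.6 kcal/mol between the two distorted partners at the transition state at B3LYP-D3(BJ)/def2-SVP in the gas phase. Which pair of frontier orbitals lies closer in energy? The gap from the HOMO of partner B to the LUMO of partner A at B3LYP-D3(BJ)/def2-SVP, 6.1 eV, is larger than the gap from the HOMO of partner A to the LUMO of partner B at B3LYP-D3(BJ)/def2-SVP, 5.2 eV. Finally, where does the step end? The path ends at `COC[C@@H]1N(CC#N)CN2C(=O)CCN12`, with a reaction energy of -24.8 kcal/mol in electronic energy between the minima at the two ends of the path at ωB97M-V/def2-TZVP//B3LYP-D3(BJ)/def2-SVP in the gas phase.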